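Across `C(c1cc(=O)c(OC[CH:4]=[CH2:5])[c:2]n1C)(=O)Nc1cccnc1>>[CH2:5][C@@H:4]1COc2c(cc(n([c:2]21)C)C(Nc1cccnc1)=O)=O`, one bond has to be made, C4-C2, and no bond is drawn as breaking. In kind, the step is a closure of a five-membered ring by an aryl radical at an allyl group. C2 is the ring carbon with the open valence; it is bonded to the ring nitrogen that bears the methyl group and to the ring carbon that bears the ether oxygen. That oxygen carries a methylene group, and the methylene is bonded to C4, the inner carbon of the terminal double bond C5-C4. The carboxamide group with its pyridine ring stands on the other carbon next to the nitrogen, and none of its bonds changes as drawn. In the product C5-C4 turns into a single bond, and C5 is a methylene group with the open valence, attached to the new ring at C4. How far apart are C4 and C2 at the transition state, and what length does C5-C4 have there? The two bonds appear as C4-C2 measuring 2.31 Å at the transition state and C5-C4 measuring 1.35 Å at the saddle point. The yardsticks are C5-C4 measuring 1.32 Å at the path's start, C5-C4 measuring 1.48 Å at the path's end and C4-C2 measuring 1.52 Å at the product end. These lengths describe single structures, and they carry no information on which bond changes first. How high is the climb, and where does the step finish in energy? The source of the energies and structures is the neural network potential OrbMol v2. For the energies, the measure is gas-phase electronic energy, from the reactant-side minimum. The calculation finds a barrier that comes to 2.8 kcal/mol. The step itself has a reaction energy that comes to -31.2 kcal/mol between the minima at either end. The path was followed from a single initial conformer. The potential was trained to match ωB97M-V/def2-TZVPD.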